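`C#[C:8][CH:3](N)[CH2:5][C:7](=O)NC`

Reading the drawing: C3 carries the amino group and the alkynyl carbon C8, C5 is a methylene between C3 and the carbonyl carbon C7, and the group that varies sits on C7 itself, methylamino in `C#[C:8][CH:3](N)[CH2:5][C:7](=O)NC` and hydroxy in `C#[C:8][CH:3](N)[CH2:5][C:7](=O)O`. The atoms C3, C5 and C8 carry the same groups in both. The methylamino case as a whole runs `C#[C:8][CH:3](N)[CH2:5][C:7](=O)NC>>N[CH:3]=[CH2:5].C#[C:8][C:7](=O)NC`. Here C8 moves from C3 to C7: C7-C8 forms, C3-C8 breaks, C5-C7 breaks, and C3-C5 gains double-bond character. The reacting atoms form a ring of four atoms at the transition state. The varied group therefore stands on an atom that gains one bond and loses another. The fragments are `C=CN` and, depending on the member, `C#CC(=O)NC` or `C#CC(=O)O`.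

The forecaster pictured C8 adding to C7 as a nucleophile. It expected C7 to bend toward a tetrahedral geometry on the way. The forecaster thought the oxygen of the hydroxy member would donate only weakly into the carbonyl and would leave C7 electrophilic. The forecaster argued that the nitrogen of the methylamino member would donate strongly and would blunt C7 as an electrophile. That donation would also have to be partly given up as C8 came in. It expected the hydroxy member to have the lower barrier. The forecaster also guessed a size for the gap between the two barriers.

Barriers are counted from the minimum at the reactant end of the path; unless something else is named they are given in electronic energy, in the gas phase, at ωB97M-V/def2-TZVP//B3LYP-D3(BJ)/def2-SVP. The blind forecast that the hydroxy member would have the lower barrier holds: the barrier in electronic energy above the minimum at the reactant end of the path at ωB97M-V/def2-TZVP//B3LYP-D3(BJ)/def2-SVP in the gas phase for the methylamino member, 74.9 kcal/mol, is higher than that for the hydroxy member, 73.1 kcal/mol. On the size of the gap, the blind forecast of 4.0 kcal/mol for the gap by which the hydroxy member would lie below the other, both barriers taken in electronic energy above the minimum at the reactant end of the path at ωB97M-V/def2-TZVP//B3LYP-D3(BJ)/def2-SVP in the gas phase, came out 2.2 kcal/mol too large. Barrier to barrier, the barrier in electronic energy above the minimum at the reactant end of the path at ωB97M-V/def2-TZVP//B3LYP-D3(BJ)/def2-SVP in the gas phase of the methylamino member lies 1.8 kcal/mol above that of the hydroxy member.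

Now the saddle points, beginning at the atom that carries the group. The bond orders are of Wiberg's kind, in the IAO basis, at B3LYP-D3(BJ)/def2-SVP. What does the new bond to C7 look like? C7-C8 at the transition state of the methylamino member, 1.87 Å, is longer than that bond at the transition state of the hydroxy member, 1.82 Å. Then the bond that C8 has to leave. C3-C8 at the transition state of the methylamino member, 2.21 Å, is shorter than that bond at the transition state of the hydroxy member, 2.27 Å. The remaining breaking bond is C5-C7. The two members are about the same in the C5-C7 distance, the mean share of their change in bond order that the three forming and breaking bonds have made and the synchronicity, all at the transition state.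

Each member's own bonds next, the methylamino member to start with. C7-C8 is further along than C5-C7 at the transition state of the methylamino member, and at the transition state of the methylamino member, C5-C7 is less advanced than C3-C8. Same question for the hydroxy member. C7-C8 is further along than C5-C7 at the transition state of the hydroxy member, and C3-C8 is further along than C5-C7 at the transition state of the hydroxy member. Placing the saddle point along the path, the transition state is central in both members.

Now where the step ends. The reaction energy in electronic energy between the minima at the two ends of the path at ωB97M-V/def2-TZVP//B3LYP-D3(BJ)/def2-SVP in the gas phase for the methylamino member, 14.4 kcal/mol, is lower than that for the hydroxy member, 24.4 kcal/mol.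

Last check, the method behind the geometries. There the methylamino member has a 73.0 kcal/mol barrier in electronic energy above the minimum at the reactant end of the path at B3LYP-D3(BJ)/def2-SVP in the gas phase for the methylamino member. The hydroxy member has a 71.0 kcal/mol barrier in electronic energy above the minimum at the reactant end of the path at B3LYP-D3(BJ)/def2-SVP in the gas phase for the hydroxy member.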